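`C[C:8](=[O:1])[C:3](O)=[C:6](C)C`

The bonds to make and break here sit among O1, C3, C6 and C8: `C[C:8](=[O:1])[C:3](O)=[C:6](C)C>>C[C:8]1=[C:3](O)[C:6](C)(C)[O:1]1`. A carbon-oxygen bond forms, a carbon-carbon single bond becomes a double bond, a carbon-carbon double bond becomes a single bond and a carbon-oxygen double bond becomes a single bond: this step and the other members of its class, steps that start from one molecule, taken from a public data set and computed anew, share this pattern of bonds. In the steps of one class the same bonds change and the same ones share an atom; the members have at most 8 non-hydrogen atoms.

Start with the reactant, an open-chain ketone. C8 is the carbonyl carbon: it carries a methyl group, the double bond to O1 and a single bond to C3. C3 bears a hydroxyl group and a double bond to C6, and C6 carries two methyl groups. O1, C8, C3 and C6 form a chain of alternating bonds: double, single, double. Its two ends, O1 and C6, are unbonded in the reactant. C6-O1 forms between those ends, the one new bond of the step, and no bond breaks outright. C6-C3 drops to a single bond, C3-C8 rises to a double bond and C8-O1 drops to a single bond. The product is a four-membered ring of O1, C8, C3 and C6: O1 is the ring oxygen, C8 with its methyl group and C3 with its hydroxyl group are the two alkene carbons, and C6 with its two methyl groups is the saturated carbon bonded to O1.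

In this class one molecule passes through the saddle point; its barriers here are measured from the minimum at the reactant end of the path, at B3LYP-D3(BJ)/def2-SVP, gas phase, on that level's own geometries and harmonic frequencies. A barrier with zero-point energy is the electronic barrier plus the change in the energy that vibrations retain at absolute zero. This step has an electronic barrier of 54.2 kcal/mol; with zero-point energy it stands at 52.9 kcal/mol: a correction of -1.3 kcal/mol. Over 108 counted steps of the class: a median correction of -0.9 kcal/mol, -1.6 kcal/mol to -0.3 kcal/mol for four in five; this step's correction lies inside that range. The rule to carry over: electronic barrier less 0.9 kcal/mol gives the barrier with zero-point energy, within 0.7 kcal/mol for at least four in five counted steps. Tried on this step: 54.2 kcal/mol with 0.9 kcal/mol taken off comes to 53.3 kcal/mol; the calculation gives 52.9 kcal/mol: 0.4 kcal/mol off, inside the margin.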